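Faced with `C/[C:6](=[NH+:7]\[CH-:1]N)[CH2:3]O>>C/[C:6]([NH:7][CH2:1]N)=[CH:3]\O`, the forecaster thought of a hydrogen shift. As drawn, the left side has a formal positive charge on N7 and a formal negative charge on C1, and C3, next to C6, carries the hydroxyl group and H3. On the right no formal charge remains, the former H3 sits on C1, C6-N7 has dropped to a single bond, and C6-C3 is a double bond.

The forecaster pictured a cyclic arrangement of C3, C6, N7, C1 and H3 and mistakenly judged it geometrically comfortable: as drawn, C1 and C3 lie trans across the C6-N7 double bond, which must twist for that ring to close. It reasoned that H3 should be acidic, with C3 standing next to the positively charged iminium carbon. The forecaster judged C1 to be a strongly basic, carbanion-like carbon. Neutralising the separated charges was expected to make the step strongly exothermic. From this the forecaster concluded that the transition state should come early, with C3-H3 moderately stretched and C1-H3 still long. Transfers between carbon atoms should carry an intrinsic barrier, but the pull of a basic carbon on an acidic hydrogen should hold it down. On these lines the forecaster guessed a value for the barrier and one length for each of the two bonds to H3.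

What has to be known to test all this? The shape of the path comes at the start: does anything lie between the two ends? The path has a single stage, and its saddle point carries a single imaginary frequency of 1350i cm-1.

Next, how high is that saddle point? Energies are given in electronic energy at M06-2X/def2-TZVP//B3LYP-D3(BJ)/def2-SVP in the gas phase, unless something else is named, and a barrier is counted from the minimum at the reactant end of the path. The barrier in electronic energy above the minimum at the reactant end of the path in the gas phase, always with the saddle point and the minima on both sides as optimised at B3LYP-D3(BJ)/def2-SVP, comes to 40.2 kcal/mol at B3LYP-D3(BJ)/def2-SVP, 39.7 kcal/mol at ωB97M-V/def2-TZVP and 42.0 kcal/mol at M06-2X/def2-TZVP. The blind forecast of 14.0 kcal/mol for the barrier in electronic energy above the minimum at the reactant end of the path at M06-2X/def2-TZVP//B3LYP-D3(BJ)/def2-SVP in the gas phase lies 28.0 kcal/mol under the calculated value. And what does the whole step release? Across the step the calculation has a reaction energy in electronic energy between the minima at the two ends of the path at M06-2X/def2-TZVP//B3LYP-D3(BJ)/def2-SVP in the gas phase that comes to -30.3 kcal/mol.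

Then the geometry. A length at the saddle point means little until the ends of the motion are known. They are a C3-H3 distance of 1.11 Å at the reactant end of the path and a C1-H3 distance of 1.11 Å at the product end of the path. And with H3 in transit? For the bond being made, the optimised saddle point has a C1-H3 distance of 1.77 Å at the transition state. The forecast of 1.48 Å for C1-H3 is 0.29 Å shorter than the calculated value. The bond being given up shows a C3-H3 distance of 1.39 Å. The forecast of 1.32 Å for C3-H3 is 0.07 Å shorter than the calculated value and counts as a hit.

Lengths alone leave open how far each bond has changed, and a scale is needed for that: bond orders are Wiberg bond orders in the IAO basis and charges are IAO charges, at B3LYP-D3(BJ)/def2-SVP. On that scale the saddle point has a bond order of 0.33 for C1-H3 at the transition state and a bond order of 0.54 for C3-H3. The heavy atoms between them take part too, with a bond order of 1.12 for C1-N7 and a bond order of 1.28 for C6-C3.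

What of the charges on the atoms at either end of the shift? H3 has 0.11 e on H3 at the reactant end of the path and then -0.03 e on H3 at the transition state. C1 has -0.12 e on C1 at the reactant end of the path and then 0.00 e on C1 at the transition state. C3 has -0.04 e on C3 at the reactant end of the path and then 0.03 e on C3 at the transition state.

One question remains: where along the path does the saddle point sit? Each bond needs its own figure here. C1-H3 stands at 35% of its change in bond order, and C3-H3 stands at 42% of its change in bond order. The two forming and breaking bonds have made 38% of their change in bond order on average. The balance between the two comes out as a synchronicity of 0.90 at the transition state. The blind forecast that the transition state would be early holds: this is an early transition state.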